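Let us start with what sits around the reacting atoms in `C[C:10]([CH3:3])=[CH:8][C-:4](C)[N+:2]#[C:6]C#N>>C[C:10](=[CH2:3])/[CH:8]=[C:4](C)\[N:2]=[CH:6]\C#N`. C10 carries two methyl groups, and C3 is the carbon of one of them, with H3 among its hydrogens. C10 is double-bonded to C8, which bears a single hydrogen. C8 is joined to C4, the carbon with the formal negative charge, and C4 carries a methyl group of its own. Next along the chain comes N2, with the formal positive charge, and beyond it C6, drawn with a triple bond to N2 and bearing the cyano group. Counting along the chain from C3 through C10, C8, C4 and N2 to C6, we pass six atoms, and the two ends are the atoms that exchange H3.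

As drawn, from left to right, this step is a [1,6] shift of hydrogen from a methyl group, cis to the dipole on the far carbon of the vinyl group, to the nitrile carbon of a C-vinyl nitrile ylide, giving a 2-azatriene.

Now we read the changes off the drawing. H3-C3 breaks and H3-C6 forms. C3-C10 rises to a double bond, C8-C4 rises to a double bond, C10-C8 drops to a single bond, and N2-C6 drops from a triple to a double bond. The product, `[CH2:3]=[C:10](C)/[CH:8]=[C:4](C)\[N:2]=[CH:6]\C#N`, has no formal charges, a methylene end at C3, and a hydrogen on C6 beside the cyano group.

That leaves us with some open questions. How high is the barrier of this step? From which point do we count it? What becomes of the number when we keep the structures and change the level of theory? And where does the step lead?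

We need a convention before any energy goes on the board: energies are given in electronic energy at ωB97M-V/def2-TZVP//B3LYP-D3(BJ)/def2-SVP in the gas phase and a barrier is counted from the reactant at its lowest located minimum, unless something else is named. On that footing the calculation gives a barrier of 16.7 kcal/mol in electronic energy above the reactant at its lowest located minimum at ωB97M-V/def2-TZVP//B3LYP-D3(BJ)/def2-SVP in the gas phase.

Now the starting point of the count. The path itself begins at a minimum at its reactant end, and that minimum is a starting point of its own. Counted from there, the same saddle point has a barrier of 16.5 kcal/mol in electronic energy above the minimum at the reactant end of the path at ωB97M-V/def2-TZVP//B3LYP-D3(BJ)/def2-SVP in the gas phase.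

Next, the level of theory. Keeping the structures of the saddle point and of the minima on both sides as B3LYP-D3(BJ)/def2-SVP gave them, the barrier in electronic energy above the reactant at its lowest located minimum in the gas phase is 13.2 kcal/mol at B3LYP-D3(BJ)/def2-SVP, 14.3 kcal/mol at B3LYP/6-31G(d), 13.5 kcal/mol at B3LYP-D3(BJ)/6-31G(d), 15.6 kcal/mol at ωB97X-D/6-311+G(d,p) and 16.7 kcal/mol at ωB97M-V/def2-TZVP.

Let us set three of these levels, one at a time, against the level that supplied the geometries. Going from B3LYP-D3(BJ)/def2-SVP to B3LYP/6-31G(d)//B3LYP-D3(BJ)/def2-SVP, in electronic energy in the gas phase, raises the barrier, counted from the reactant at its lowest located minimum, by 1.1 kcal/mol. Next, going from B3LYP-D3(BJ)/def2-SVP to B3LYP-D3(BJ)/6-31G(d)//B3LYP-D3(BJ)/def2-SVP, in electronic energy in the gas phase, moves the barrier, counted from the reactant at its lowest located minimum, by 0.3 kcal/mol: the two values count as about the same. Last, going from B3LYP-D3(BJ)/def2-SVP to ωB97X-D/6-311+G(d,p)//B3LYP-D3(BJ)/def2-SVP, in electronic energy in the gas phase, raises the barrier, counted from the reactant at its lowest located minimum, by 2.4 kcal/mol.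

That brings us to where the step leads. We find a -12.8 kcal/mol reaction energy in electronic energy between the minima at the two ends of the path at B3LYP-D3(BJ)/def2-SVP in the gas phase. The step ends with a -19.0 kcal/mol reaction energy in electronic energy between the minima at the two ends of the path at ωB97M-V/def2-TZVP//B3LYP-D3(BJ)/def2-SVP in the gas phase.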